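`C/[N:2]=[N+:3](\C)[N-:7]C(=O)C(F)(F)F.C[Se][CH:9]=[CH2:4]`

Let us begin with the ring of atoms in which the bonds change: N2, N3, N7, C4 and C9, five atoms. Here is the reaction as drawn: `C/[N:2]=[N+:3](\C)[N-:7]C(=O)C(F)(F)F.C[Se][CH:9]=[CH2:4]>>C[Se][C@@H:9]1[N:2](C)[N:3](C)[N:7](C(=O)C(F)(F)F)[CH2:4]1`. As drawn, from left to right, this step is a 1,3-dipolar cycloaddition of an azimine to an alkene.

We read the left-hand partner along its chain of three nitrogens. N2 carries a methyl group and a double bond to N3. N3 carries a second methyl group and the formal positive charge. N7 carries the formal negative charge and the trifluoroacetyl group. The other partner is an alkene: C9 bears the methylseleno group and C4 is a methylene end.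

Now we write down what has to change. N2-C9 forms, joining the methyl-bearing end of the chain to the selenium-bearing carbon. N7-C4 forms, joining the acylated nitrogen to the methylene carbon. These two new bonds close the ring. N2-N3 drops to a single bond, and C9-C4 drops to a single bond. In the drawn product all three nitrogens are neutral, each with three single bonds. The transition state on this path is the exo one, with the methylseleno group as the reference.

Two conventions go on the board. The level is B3LYP-D3(BJ)/def2-SVP in the gas phase and the energies are given in electronic energy, unless something else is named; a barrier is counted from the complex of the two partners. Bond orders are Wiberg bond orders in the IAO basis.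

We look at N2-C9 and N7-C4. In the calculation, 25% into the stretch of the path in which the bonds change, the electronic energy at B3LYP-D3(BJ)/def2-SVP in the gas phase stands at 10.9 kcal/mol above the complex of the two partners; N2-C9 is 2.45 Å long (bond order 0.14), N7-C4 is 2.38 Å long (0.15).

Where on the path does the transition state lie? The transition state comes at 46% of the stretch of the path in which the bonds change. How far have the bond changes come there? Judged by how far the bond changes have come, the transition state is early. And how high is this transition state? The calculation gives a 13.7 kcal/mol barrier in electronic energy above the complex of the two partners at B3LYP-D3(BJ)/def2-SVP in the gas phase. Beside it stands an 18.4 kcal/mol barrier in electronic energy above the complex of the two partners at ωB97M-V/def2-TZVP//B3LYP-D3(BJ)/def2-SVP in the gas phase.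

Which of the two new bonds has come further at the transition state? N7-C4 and N2-C9 are about equally far along at the transition state. Do N2-C9 and N7-C4 change one after the other, or as a pair? Along the path N7-C4 and N2-C9 change together. Along the path the bonds change in one stage.

Then we return to N2-C9 and N7-C4. On the far side of the transition state, 97% into the stretch of the path in which the bonds change, the electronic energy at B3LYP-D3(BJ)/def2-SVP in the gas phase stands at 21.1 kcal/mol below the complex of the two partners; N2-C9 is 1.58 Å long (bond order 0.93), N7-C4 is 1.57 Å long (0.90). At 97% of that stretch the path is not yet at its end: the energy there lies 13.4 kcal/mol above the minimum at the product end of the path. For the step as a whole we have a -34.5 kcal/mol reaction energy in electronic energy between the minima at the two ends of the path at B3LYP-D3(BJ)/def2-SVP in the gas phase.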